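Begin with what the drawing can vouch for, and claim nothing beyond it. The methyl member is the reaction `C[N:5]=[N+:8]=[N-:2].CC(=O)[C:7](C)=[CH2:3]>>CC(=O)[C@@:7]1(C)[N:2]=[N:8][N:5](C)[CH2:3]1`. The alkene `CC(=O)[C:7](C)=[CH2:3]` has a bare methylene end at C3, while C7 carries a methyl group and an acetyl group. The azide `C[N:5]=[N+:8]=[N-:2]` carries its methyl group on N5. Two bonds form in this step, N5-C3 and N2-C7, and the product holds a ring of five atoms: N5, N8, N2, C7 and C3. C3-C7 drops to a single bond in the same step, and so does N5-N8.

The ethyl member keeps the same alkene and replaces the azide with `CC[N:5]=[N+:8]=[N-:2]`. That is the whole change: an ethyl group in place of a methyl group. It stands on N5, an atom that gains a bond, so the group that varies is attached directly to a reacting atom.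

What has to be known now? Does this one change touch the barrier at all? If it does, can anything be seen at N5-C3, the bond at the changed atom? Can anything be seen at N2-C7, at the other end of the azide? And does the energy of the whole step differ between the two members?

No energy means anything until its terms are fixed: energies are given in electronic energy at ωB97M-V/def2-TZVP//B3LYP-D3(BJ)/def2-SVP in the gas phase and a barrier is counted from the separated molecules, unless something else is named. For the methyl azide, the calculation arrives at a barrier for the methyl member of 16.4 kcal/mol in electronic energy above the separated molecules at ωB97M-V/def2-TZVP//B3LYP-D3(BJ)/def2-SVP in the gas phase. The ethyl azide comes to a barrier for the ethyl member of 15.4 kcal/mol in electronic energy above the separated molecules at ωB97M-V/def2-TZVP//B3LYP-D3(BJ)/def2-SVP in the gas phase. Set side by side, the barrier in electronic energy above the separated molecules at ωB97M-V/def2-TZVP//B3LYP-D3(BJ)/def2-SVP in the gas phase of the ethyl member lies 1.1 kcal/mol below that of the methyl member.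

A gap in energy by itself says nothing about structure, so the transition states have to be opened up. One definition is needed for that: by bond order is meant the Wiberg bond order in the IAO basis, at B3LYP-D3(BJ)/def2-SVP.

The change stands on N5. The bond to ask about is N5-C3, and then N2-C7. The optimised methyl structure has both distances on hand: N2-C7 at the transition state of the methyl member, 2.30 Å, is longer than N5-C3, 2.04 Å. The ethyl structure gets the same scrutiny: N5-C3 at the transition state of the ethyl member, 2.03 Å, is shorter than N2-C7, 2.30 Å.

Do the two members part ways in these distances, or in the progress and evenness of the two new bonds? The two members are about the same in the N5-C3 distance, the N2-C7 distance, the mean share of their change in bond order that the two forming bonds have made and the synchronicity, all at the transition state.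

Where on the path does the saddle point stand? In the calculation, the transition state is early in both members.

Where does the step end? The reaction energy in electronic energy between the separate, relaxed molecules of the two sides at ωB97M-V/def2-TZVP//B3LYP-D3(BJ)/def2-SVP in the gas phase for the methyl member, -30.7 kcal/mol, and that for the ethyl member, -30.1 kcal/mol, are about the same.

One question remains for a sceptic: how far does the effect hang on the energy method? The barrier in electronic energy above the separated molecules at B3LYP-D3(BJ)/def2-SVP in the gas phase for the ethyl member, 9.0 kcal/mol, is lower than that for the methyl member, 10.6 kcal/mol.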